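I read a computed step the way I read any scheme: structures first, numbers after.

At the reactant end of the path sits `[CH2:7]=[N+:1](C)[CH-:8]/[C:5](C)=[C:9](\[CH3:3])C(C)C`. Go along the chain. C3 is a methyl carbon on C9, and it carries H3, the hydrogen that moves. C9 also holds an isopropyl group and is double-bonded to C5. C5 holds a methyl group and is joined to C8, which bears the formal negative charge. C8 is joined to N1, which bears the formal positive charge, a methyl group and a double bond to C7, the methylene end. So the chain runs C3, C9, C5, C8, N1, C7.

The step as drawn is `CC(C)/[C:9](=[C:5](\C)[CH-:8][N+:1](C)=[CH2:7])[CH3:3]>>CC(C)[C:9](/[C:5](C)=[CH:8]\[N:1](C)[CH3:7])=[CH2:3]`. The step drawn here, read from left to right, is a [1,6] shift of hydrogen from a methyl group, cis to the dipole on the far carbon of the vinyl group, to the methylene end of a vinyl azomethine ylide, giving an N-methyl-1-aminodiene.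

Now compare the two sides atom by atom, and I will follow the change by bond order. The bond orders are of Wiberg's kind, in the IAO basis. On the right-hand side the former H3 sits on C7, so H3-C7 forms and H3-C3 breaks. In the same step C3-C9 rises to a double bond and C5-C8 rises to a double bond, while C9-C5 drops to a single bond and N1-C7 drops to a single bond. The formal charges on C8 and N1 are gone on that side: N1 is a neutral nitrogen with two methyl groups, one of them built on C7, and C3-C9 and C5-C8 are the double bonds of the diene.

Two practical matters stay open: what the move costs and what it pays back. Unless the sentence names something else, read every energy as electronic energy at B3LYP-D3(BJ)/def2-SVP in the gas phase and every barrier as measured from the minimum at the reactant end of the path.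

Watch H3 between C3 and C7. The point at 25% of the stretch of the path in which the bonds change has an electronic energy at B3LYP-D3(BJ)/def2-SVP in the gas phase of 2.2 kcal/mol above the minimum at the reactant end of the path, with 1.77 Å for H3-C7 (bond order 0.16), 1.15 Å for H3-C3 (0.78).

Where does the transition state lie? The transition state is reached at 45% of the stretch of the path in which the bonds change.

How high does it stand? In the calculation the climb to it comes out as a 3.7 kcal/mol barrier at B3LYP-D3(BJ)/def2-SVP in the gas phase, in electronic energy, above the minimum at the reactant end of the path, and right beside it stands a 7.0 kcal/mol barrier at ωB97M-V/def2-TZVP//B3LYP-D3(BJ)/def2-SVP in the gas phase, in electronic energy, above the minimum at the reactant end of the path.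

How far have the bonds that form and break come at that transition state? At the transition state the two forming and breaking bonds stand, on average, at 35% of their change in bond order; under 40% counts as early and over 60% as late, so it is early; the per cent of the stretch measures something else, the place on the way. Along the path the bonds change in one stage.

Now return to H3 with its two carbon neighbours, C7 and C3. The point at 96% of the stretch of the path in which the bonds change has an electronic energy at B3LYP-D3(BJ)/def2-SVP in the gas phase of 15.0 kcal/mol below the minimum at the reactant end of the path, with 1.11 Å for H3-C7 (bond order 0.88), 1.95 Å for H3-C3 (0.06).

The path goes on beyond the point at 96% of that stretch: the energy there is still 6.4 kcal/mol above the minimum at the product end of the path. The calculation gives a reaction energy of -21.4 kcal/mol at B3LYP-D3(BJ)/def2-SVP in the gas phase, in electronic energy, between the minima at the two ends of the path.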